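A: The step reads `[Pd:6]([Br:3])([CH2:4][CH2:1]c1ccc(cc1C)N1[C@H](C(C(=O)C)=C(C1=O)O)C1CCCCC1)<-[P:5](C(C)(C)C)(c1c(-c2ccccc2)cccc1)C(C)(C)C>>[PdH:6]<-1(<-[P:5](C(C)(C)C)(C(C)(C)C)c2c(-c3ccccc3)cccc2)([Br:3])<-[CH:1](=[CH2:4]1)c1c(C)cc(cc1)N1C(C(=C([C@@H]1C1CCCCC1)C(=O)C)O)=O`. Start at the cyclohexyl ring on the lactam, whose alkene carries acetyl and hydroxyl groups. The lactam nitrogen leads to a benzene ring, para to C1, with a methyl group ortho to C1; then come C1, C4 and Pd6.

B: What sits on the metal?

A: The ligands on Pd6 at the start include a biphenylyl di-tert-butylphosphine and bromide. An arrow in the drawing shows a ligand atom that lends electrons to the metal, and arrows from neighbouring carbons stand for one side-on hold.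

B: And the event?

A: What happens here is the loss of a beta hydrogen from a palladium alkyl to the metal. By the drawing, Pd6-H1 forms, and C1-H1 breaks; C1 joins Pd6 as part of the bound alkene. Though it is not drawn, at the start H1 and C1 are already held by Pd6, an agostic contact. At the start C4 stands across Pd6 from P5, at the end the former H1 from Br3; rearranged forms were left out.

B: Where do the numbers come from?

A: Behind both energies and geometries stands OrbMol v2, a neural network potential.

B: A forecaster went first, given the structures, the kind of step and a remark on the starting form, and no number.

A: The forecaster reasoned that the start was already a neutral palladium alkyl with H1 leaning into the open site, so much of the cost of bringing the hydrogen to the metal had been paid and the barrier ought to be small. It judged C4 opposite the strongly donating phosphine a strained pairing, which the weaker alkene donor would partly relieve, while the forming hydride sat well opposite the weakly donating bromide. It saw C1 as benzylic on an electron-rich ring, which weakened the C1-H1 bond and helped C1 take up positive character as the hydride left. It counted the new alkene's link with the ring as a help too, though the ortho methyl twisted it a little and the bulky phosphine kept the alkene loosely held. It reckoned that breaking the C1-H1 bond cost more than the new bonds returned, yet an agostic minimum lay only a little below a hydride alkene form, which pointed to a mildly uphill step. It pictured the saddle as late and product-like, with Pd6-H1 almost a full hydride bond and C1-H1 well stretched.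

B: What did the calculation do?

A: OrbMol v2 was fitted to ωB97M-V/def2-TZVPD; a small network trained at that level on like steps corrected the electronic energies.

B: Give the energies.

A: The measure is gas-phase electronic energy, from the first minimum, save where noted. This step carries a 1.8 kcal/mol barrier in electronic energy and a barrier that comes to 1.7 kcal/mol in free energy (298 K, one atmosphere, low modes treated after Grimme). One starting conformer underlies the barrier. For the barrier in electronic energy the forecast stood at 6.0 kcal/mol, 4.2 kcal/mol too high.

B: And the end of the step?

A: The end lies 2.9 kcal/mol below the start in electronic energy, and in free energy at 298 K the end lies at -2.5 kcal/mol against the start. The guess for end minus start in electronic energy, 2.0 kcal/mol, proved 4.9 kcal/mol too high. One barrier of the step, forward or back, is near the error of the method. Zero-point energy is missing from the electronic energies, while a hydrogen moves in this step. The thermal terms were taken from the potential without the correction.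

B: What does H1 do on the way?

A: C1-H1 moves from 1.22 Å in the reactant form to 1.63 Å in the transition structure, and Pd6-H1 runs from 1.55 Å in the transition structure to 1.52 Å in the product form. On C1-H1 in the transition structure the forecaster said 1.45 Å, which is 0.18 Å too short. For Pd6-H1 at the saddle the guess came to 1.60 Å, 0.05 Å too long.

B: And the frame around it?

A: Pd6-C1 is 2.31 Å in the reactant form and 2.28 Å in the transition structure. Pd6-C4 goes from 2.01 Å in the reactant form to 2.13 Å at the transition state and to 2.34 Å in the product form. C4-C1 goes from 1.47 Å in the reactant form to 1.40 Å at the saddle and to 1.36 Å in the product form. Pd6-P5 goes from 2.42 Å through 2.35 Å in the transition state to 2.27 Å. Pd6-Br3 goes from 2.47 Å in the reactant form to 2.52 Å at the saddle and to 2.56 Å in the product form.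

B: What lies beyond this step?

A: The remaining steps of the cycle were not calculated.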